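Before any energy, what does the drawing settle about the groups at the reacting atoms? The step as drawn is `[CH2:5]=[NH+:6][CH2-:1].CN(C)[CH:8]=[CH2:9]>>CN(C)[C@@H:8]1[CH2:1][NH:6][CH2:5][CH2:9]1`. C8 carries the dimethylamino group, C9 is a bare methylene end, and C1 and C5 are the two carbon ends bonded to N6. N6 bears the formal plus charge and C1 the formal minus charge. The step drawn here, read from left to right, is a 1,3-dipolar cycloaddition of an azomethine ylide to an alkene.

Which bonds must change? C5-C9 forms and C1-C8 forms. C5-N6 drops to a single bond, and so does C9-C8. The drawn product is a five-membered ring.

What might one anticipate from these structures alone? The forecaster reasoned that this ylide would react readily with almost any alkene. It reasoned that the dimethylamino group would raise the alkene's occupied orbital and keep the barrier low, though not as low as with a plain alkene. The forecaster argued that two strong carbon-carbon sigma bonds in a saturated ring would replace two pi bonds, that of a charge-separated ylide and that of the alkene. It concluded that the step should be extremely downhill.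

How high is the climb, and from what is it counted? One convention has to be fixed: unless something else is named, barriers are counted from the separated molecules and given in electronic energy, in the gas phase, at ωB97M-V/def2-TZVP//B3LYP-D3(BJ)/def2-SVP. The calculation finds a barrier of 5.7 kcal/mol in electronic energy above the separated molecules at ωB97M-V/def2-TZVP//B3LYP-D3(BJ)/def2-SVP in the gas phase. The blind forecast of 9.0 kcal/mol for the barrier in electronic energy above the separated molecules at ωB97M-V/def2-TZVP//B3LYP-D3(BJ)/def2-SVP in the gas phase lies 3.3 kcal/mol over the calculated value.

Does that number depend on the zero? The two partners can also meet in a complex, and the same saddle point then stands at a barrier of 13.3 kcal/mol in electronic energy above the complex of the two partners at ωB97M-V/def2-TZVP//B3LYP-D3(BJ)/def2-SVP in the gas phase. How far apart do the two zeros lie? Counted from the complex of the two partners the barrier in electronic energy at B3LYP-D3(BJ)/def2-SVP in the gas phase is 9.5 kcal/mol higher than counted from the separated molecules. One caution: in a basis of this size each partner borrows the other's basis functions once the two are close, which lowers the complex and the transition state by a few kcal/mol against the separated molecules (basis-set superposition).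

What happens when the geometries stay fixed and only the method of the energy is exchanged? On the geometries optimised at B3LYP-D3(BJ)/def2-SVP, the saddle point's and those of the minima on both sides, the barrier in electronic energy above the separated molecules in the gas phase comes to 4.2 kcal/mol at B3LYP-D3(BJ)/def2-SVP, 2.4 kcal/mol at B3LYP-D3(BJ)/6-31G(d), 6.1 kcal/mol at ωB97X-D/6-311+G(d,p), 5.6 kcal/mol at ωB97X-D/def2-SVP and 5.7 kcal/mol at ωB97M-V/def2-TZVP. How large is each shift, taken one at a time? With B3LYP-D3(BJ)/def2-SVP as the reference, B3LYP-D3(BJ)/6-31G(d)//B3LYP-D3(BJ)/def2-SVP gives a barrier, counted from the separated molecules, that is 1.8 kcal/mol lower, in electronic energy in the gas phase. On the other side, with B3LYP-D3(BJ)/def2-SVP as the reference, ωB97X-D/def2-SVP//B3LYP-D3(BJ)/def2-SVP gives a barrier, counted from the separated molecules, that is 1.4 kcal/mol higher, in electronic energy in the gas phase, and with B3LYP-D3(BJ)/def2-SVP as the reference, ωB97X-D/6-311+G(d,p)//B3LYP-D3(BJ)/def2-SVP gives a barrier, counted from the separated molecules, that is 1.9 kcal/mol higher, in electronic energy in the gas phase.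

One question remains: what does a surrounding continuum do to the barrier? The barrier, counted from the separated molecules, rises by 2.1 kcal/mol on the way from the gas phase into a conductor-like polarizable continuum model of toluene, at B3LYP-D3(BJ)/def2-SVP, in electronic energy, and the barrier, counted from the separated molecules, rises by 1.3 kcal/mol on the way from the gas phase into the SMD (solvation model based on density) continuum model of toluene, at B3LYP-D3(BJ)/def2-SVP, in electronic energy. In the other medium, the barrier, counted from the separated molecules, rises by 3.6 kcal/mol on the way from the gas phase into a conductor-like polarizable continuum model of acetonitrile, at B3LYP-D3(BJ)/def2-SVP, in electronic energy, and the barrier, counted from the separated molecules, rises by 3.1 kcal/mol on the way from the gas phase into the SMD (solvation model based on density) continuum model of acetonitrile, at B3LYP-D3(BJ)/def2-SVP, in electronic energy.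

Where does the step lead? The calculation arrives at a -66.4 kcal/mol reaction energy in electronic energy between the separate, relaxed molecules of the two sides at ωB97M-V/def2-TZVP//B3LYP-D3(BJ)/def2-SVP in the gas phase. The blind forecast of -62.0 kcal/mol for the reaction energy in electronic energy between the separate, relaxed molecules of the two sides at ωB97M-V/def2-TZVP//B3LYP-D3(BJ)/def2-SVP in the gas phase lies 4.4 kcal/mol over the calculated value. The path itself has a -58.4 kcal/mol reaction energy in electronic energy between the minima at the two ends of the path at ωB97M-V/def2-TZVP//B3LYP-D3(BJ)/def2-SVP in the gas phase. The same path also shows a -47.9 kcal/mol reaction energy in electronic energy between the minima at the two ends of the path at B3LYP-D3(BJ)/def2-SVP in the gas phase.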